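Look first at what is drawn in `C[C@@H:7](C[Si](C)(C)C)[C:1](=O)[N:2]=[N+:5]=[N-:6]`, an acyl azide. C1 carries the carbonyl oxygen and the azide chain N2, N5 and N6. Right next to C1 sits C7, which bears a hydrogen, a methyl group and a trimethylsilylmethyl group. What has to happen? C7-C1 breaks, C7-N2 forms and N2-N5 breaks. N5 and N6 leave as `N#N`, and the isocyanate `C[C@@H](C[Si](C)(C)C)N=C=O` remains.

What would you forecast from the structures alone? The forecaster pictured one concerted shift of C7 from C1 to N2 while dinitrogen departs. It reasoned that a secondary carbon should migrate more readily than a primary one because it can better carry the partial positive charge of the shift. The forecaster thought that the silicon one carbon away from C7 would lower the barrier further. The forecaster argued that losing dinitrogen with its very strong triple bond should strongly favour the products. It concluded that the barrier should be eased by both features of C7 and that the reaction energy should be negative.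

Now to the numbers. For what comes next, the level is ωB97M-V/def2-TZVP//B3LYP-D3(BJ)/def2-SVP in the gas phase and the energies are given in electronic energy, unless something else is named; a barrier is counted from the reactant at its lowest located minimum. How high is the climb? The calculation finds a 27.4 kcal/mol barrier in electronic energy above the reactant at its lowest located minimum at ωB97M-V/def2-TZVP//B3LYP-D3(BJ)/def2-SVP in the gas phase. The blind forecast of 26.0 kcal/mol for the barrier in electronic energy above the reactant at its lowest located minimum at ωB97M-V/def2-TZVP//B3LYP-D3(BJ)/def2-SVP in the gas phase was 1.4 kcal/mol too low, which counts as a hit. And the balance between the two sides? For this step you get a -53.7 kcal/mol reaction energy in electronic energy between the separate, relaxed molecules of the two sides at ωB97M-V/def2-TZVP//B3LYP-D3(BJ)/def2-SVP in the gas phase. The blind forecast of -22.0 kcal/mol for the reaction energy in electronic energy between the separate, relaxed molecules of the two sides at ωB97M-V/def2-TZVP//B3LYP-D3(BJ)/def2-SVP in the gas phase was 31.7 kcal/mol too high.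

Keep the same saddle point and change the kind of energy. With the zero-point term you have a 24.4 kcal/mol barrier in electronic energy with zero-point energy above the reactant at its lowest located minimum at ωB97M-V/def2-TZVP//B3LYP-D3(BJ)/def2-SVP in the gas phase. Passing to enthalpy, the step shows a 25.0 kcal/mol barrier in enthalpy above the reactant at its lowest located minimum at ωB97M-V/def2-TZVP//B3LYP-D3(BJ)/def2-SVP in the gas phase. The free energy comes next, with a 23.4 kcal/mol barrier in free energy (harmonic, 1 atm) above the reactant at its lowest located minimum at ωB97M-V/def2-TZVP//B3LYP-D3(BJ)/def2-SVP in the gas phase. Treat the low modes differently and you read a 23.7 kcal/mol barrier in free energy (low modes after Grimme, 1 atm) above the reactant at its lowest located minimum at ωB97M-V/def2-TZVP//B3LYP-D3(BJ)/def2-SVP in the gas phase.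

What is a standard state? A free energy for dissolved species refers to a standard state, the fixed concentration at which each species is counted. On that footing the step has a 23.4 kcal/mol barrier in free energy (harmonic, 1 M) above the reactant at its lowest located minimum at ωB97M-V/def2-TZVP//B3LYP-D3(BJ)/def2-SVP in the gas phase. The low-mode version stands at a 23.7 kcal/mol barrier in free energy (low modes after Grimme, 1 M) above the reactant at its lowest located minimum at ωB97M-V/def2-TZVP//B3LYP-D3(BJ)/def2-SVP in the gas phase.

Finally, hold the geometries and vary the level. The barrier in electronic energy above the reactant at its lowest located minimum in the gas phase, always with the saddle point and the minima on both sides as optimised at B3LYP-D3(BJ)/def2-SVP, comes to 35.5 kcal/mol at B3LYP-D3(BJ)/def2-SVP, 29.3 kcal/mol at B3LYP-D3(BJ)/def2-TZVP, 30.9 kcal/mol at M06-2X/def2-TZVP and 27.4 kcal/mol at ωB97M-V/def2-TZVP. Now the shifts. Set against B3LYP-D3(BJ)/def2-SVP, B3LYP-D3(BJ)/def2-TZVP//B3LYP-D3(BJ)/def2-SVP lowers the barrier, counted from the reactant at its lowest located minimum, by 6.3 kcal/mol, both in electronic energy in the gas phase. Next, set against B3LYP-D3(BJ)/def2-SVP, M06-2X/def2-TZVP//B3LYP-D3(BJ)/def2-SVP lowers the barrier, counted from the reactant at its lowest located minimum, by 4.6 kcal/mol, both in electronic energy in the gas phase.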